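Take the ring of five atoms in which the bonds change, and find it in the reaction as drawn: `O=[S@:2](c1ccncc1)[O:1][CH2:5][C:8]#[CH:7]>>O=[S@@:2](c1ccncc1)([CH:7]=[C:8]=[CH2:5])=[O:1]`. As drawn, from left to right, this step is a [2,3] rearrangement of a propargyl sulfinate to an allenyl sulfone.

Now trace the ring with me, atom by atom, on the left-hand structure. S2 carries the pyridine ring, one oxygen drawn with a double bond, and O1. O1 is joined to the methylene carbon C5, C5 is joined to C8, and C8 is joined by a triple bond to C7, the carbon at the end of the chain, which bears one hydrogen. The fifth link of the ring is the one you must add yourself, from C7 back to S2.

Turn to the right-hand structure and compare. S2 now holds C7 directly, and O1 has lost its link to C5. So C7-S2 forms and C5-O1 breaks. Those are the two bonds to keep your eye on. O1-S2 rises to a double bond, which gives the sulfone its second double bond to oxygen. C8-C5 rises to a double bond as well. C7-C8 is drawn triple on the left and double on the right, and so the three carbons C7, C8 and C5 end as an allene chain.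

You need two conventions for the walk along the path. Note that unless something else is named, an energy here is an electronic energy at B3LYP-D3(BJ)/def2-SVP in the gas phase, and a barrier is counted from the minimum at the reactant end of the path. Note too that bond orders are Wiberg bond orders in the IAO basis. The path runs in one stage.

Where does the transition state lie? 48% of the stretch of the path in which the bonds change lies before the transition state. Put your eye on C7-S2 and C5-O1: the point at 48% of the stretch of the path in which the bonds change has an electronic energy at B3LYP-D3(BJ)/def2-SVP in the gas phase of 32.9 kcal/mol above the minimum at the reactant end of the path, with 1.94 Å for C7-S2 (bond order 0.62), 1.58 Å for C5-O1 (0.73).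

And the barrier itself, how high is it? The calculation gives a 32.9 kcal/mol barrier above the minimum at the reactant end of the path, in electronic energy at B3LYP-D3(BJ)/def2-SVP in the gas phase. Beside it stands a 28.2 kcal/mol barrier above the minimum at the reactant end of the path, in electronic energy at ωB97M-V/def2-TZVP//B3LYP-D3(BJ)/def2-SVP in the gas phase.

Is this transition state early, central or late? Early or late is judged here by the bond orders: on average the two forming and breaking bonds have come 52% of their way at the transition state (early under 40%, late over 60%), which makes it central; the place on the way, in per cent of the stretch, is a second measure.

Do the two bonds change together, or one after the other? Along the path C5-O1 lags behind C7-S2. In numbers, C7-S2 has made half of its change by 32% of the stretch of the path in which the bonds change, and C5-O1 has made half of its change by 63% of that stretch.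

Then look at C7-S2 and C5-O1 once more: the point at 75% of the stretch of the path in which the bonds change has an electronic energy at B3LYP-D3(BJ)/def2-SVP in the gas phase of 26.0 kcal/mol above the minimum at the reactant end of the path, with 1.87 Å for C7-S2 (bond order 0.70), 2.03 Å for C5-O1 (0.25).

The path goes on beyond the point at 75% of that stretch: the energy there is still 27.6 kcal/mol above the minimum at the product end of the path. The step comes with a reaction energy between the minima at the two ends of the path, in electronic energy at B3LYP-D3(BJ)/def2-SVP in the gas phase that comes to -1.6 kcal/mol. A basis as small as def2-SVP describes oxidised sulfur poorly. B3LYP-D3(BJ)/def2-SVP puts this step's reaction energy too high: on the same geometries ωB97M-V/def2-TZVP gives -13.8 kcal/mol.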